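`O=C(C(F)(F)F)[C:5]1=[CH:9][CH2:6][O:8][S@:1](=O)[CH2:4]1`

The bonds change in a ring of six atoms, S1, O8, C6, C9, C5 and C4, read in order round the reactant of this reaction: `O=C(C(F)(F)F)[C:5]1=[CH:9][CH2:6][O:8][S@:1](=O)[CH2:4]1>>O=C(C(F)(F)F)[C:5]([CH:9]=[CH2:6])=[CH2:4].O=[S:1]=[O:8]`.

The step drawn here, read from left to right, is a retro-hetero-Diels-Alder loss of sulfur dioxide from a sultine to a diene.

What does the sultine carry at these atoms? S1 is bonded to O8 and to C4, bears a further oxygen through a double bond, and is a stereocentre as drawn. C4 and C6 are methylene carbons. C9 bears one hydrogen and is joined to C5 by the ring's double bond. C5 bears the trifluoroacetyl group, a ketone carbonyl with a trifluoromethyl group on it.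

Which bonds are lost? Two ring bonds break, C4-S1 and C6-O8, and these cut the S1-O8 unit away from the carbon chain C4, C5, C9, C6.

What becomes of the bonds that remain? O8-S1 rises to a double bond. C4-C5 and C9-C6 each rise to a double bond, and C5-C9 drops to a single bond.

What comes out? Sulfur dioxide, and an open-chain diene with methylene ends at C4 and C6.

What shape has the transition state? At the saddle point the six reacting atoms form a ring, and the shape is endo.

One level throughout, B3LYP-D3(BJ)/def2-SVP, geometries and harmonic frequencies included; 298.15 K, an ideal gas at 1 atm; in this class one molecule passes through the saddle point; each barrier is taken from the reactant at its lowest located minimum. A Gibbs free energy of activation adds to the electronic barrier the changes in zero-point energy, thermal enthalpy and, times minus the temperature, entropy. This step's barrier: 25.3 kcal/mol in electronic energy, 23.3 kcal/mol in free energy; the correction is -2.0 kcal/mol. Taken alone the entropy term amounts to -0.3 kcal/mol; with one molecule, translation is kept and rotation nearly so, and what changes is vibration. Over 324 counted steps of the class: a median correction of -1.9 kcal/mol, -2.3 kcal/mol to -1.2 kcal/mol for four in five; this step's correction lies inside that range. Taking 1.9 kcal/mol off the electronic barrier of each of these steps gave the one in free energy to within 0.7 kcal/mol in at least four cases in five: the margin to keep. The rule's answer for this step is 23.4 kcal/mol, the calculated barrier 23.3 kcal/mol; they part by 0.1 kcal/mol: inside the margin.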